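`C[C@H]1[C@H](C(=O)N(C)C)[C@@H:2]2[C:7](=O)[O:8][C@H:1]1[CH:9]=[CH:5]2>>O=[C:7]=[O:8].C[C@H]1[C@H](C(=O)N(C)C)[CH:2]=[CH:5][CH:9]=[CH:1]1`

`COB(OC)[C@@H]1[C@@H](C)[C@H:1]2[CH:9]=[CH:5][C@@H:2]1[C:7](=O)[O:8]2>>O=[C:7]=[O:8].COB(OC)[C@@H]1[C@@H](C)[CH:1]=[CH:9][CH:5]=[CH:2]1`

Taken from left to right as drawn, each of the two reactions is a retro-Diels-Alder loss of carbon dioxide from the bicyclic adduct of a 2-pyrone and an alkene.

Hold the two drawings side by side and the core is the same: in the dimethylcarbamoyl member and in the dimethoxyboryl member, the left-hand side is a six-membered carbon ring with one double bond, spanned by a two-atom bridge. That bridge is made up of O8 and C7, and C7 also carries a carbonyl oxygen. C7 is bonded to C2 and O8 to C1. The ring double bond runs between C5 and C9, with C5 attached to C2 and C9 attached to C1. The right-hand side of each reaction holds two molecules: carbon dioxide, built from C7, O8 and the carbonyl oxygen, and a six-membered carbon ring with two double bonds. Two bonds break, C2-C7 and C1-O8. C2-C5 rises to a double bond, and so does C9-C1. C5-C9 drops to a single bond, and O8-C7 rises to a double bond. The one change from member to member is the group on the ring carbon bonded to C2. The dimethylcarbamoyl member has a dimethylcarbamoyl group there, attached through its carbonyl carbon, and the dimethoxyboryl member has a dimethoxyboryl group, attached through boron. On both sides of each reaction, that group sits next to C2.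

Right-hand side less left-hand side, taken between the separate, relaxed molecules of the two sides: that is either member's reaction energy; the reaction energies compared are electronic ones, from the single level B3LYP-D3(BJ)/def2-SVP; a difference of 1.0 kcal/mol or less is too close to call; above that, the lower reaction energy is the more negative or less positive one; in the solvent model no structure is relaxed again: reactants and products stand as optimised in the gas phase. For the reaction energy in the gas phase the calculation returns -2.9 kcal/mol for the dimethylcarbamoyl member and -1.6 kcal/mol for the dimethoxyboryl member, so that the dimethylcarbamoyl member lies 1.3 kcal/mol lower. In a conductor-like polarizable continuum model of acetonitrile the dimethylcarbamoyl member shows a reaction energy of 1.6 kcal/mol, the dimethoxyboryl member one of 1.9 kcal/mol: too close to call, the difference being 0.3 kcal/mol. Subtracting the dimethylcarbamoyl member's reaction energy from the dimethoxyboryl member's gives the energy of a formal exchange: the dimethoxyboryl member's reaction forwards, the dimethylcarbamoyl member's backwards. Putting the conductor-like model of acetonitrile in place of the gas phase shifts the dimethylcarbamoyl member's reaction energy by +4.5 kcal/mol and the dimethoxyboryl member's by +3.5 kcal/mol; with its sign, the difference is +1.3 kcal/mol before and +0.3 kcal/mol after the change, 1.0 kcal/mol apart. From 109 reactions of this class 107 pairs were formed and counted: signs aside, the median is 3.6 kcal/mol for a reaction energy's shift and 0.5 kcal/mol for a difference's change, and 0.9 kcal/mol bounds the change in eight pairs out of ten; for the 50 pairs that can be ranked in the gas phase, the ranking in the conductor-like model of acetonitrile is the same in 41, reversed in none and too close to call in 9; this pair was itself counted for the class. If a further pair from the class is to be judged, the difference in the gas phase serves as the estimate in the conductor-like model of acetonitrile, to within 0.9 kcal/mol eight times out of ten; in 41 of the 50 ranked pairs the lower member stays the same; a difference changes by 0.5 kcal/mol in the median, a reaction energy on its own shifts by 3.6 kcal/mol: at least twice as much; agreement between the two settings is counted; the accuracy of the continuum model is a separate matter. For this pair the rule is off by 1.0 kcal/mol, a miss outside the 0.9 kcal/mol that covers eight pairs in ten; the dimethylcarbamoyl member lies lower in the gas phase, while in the conductor-like model of acetonitrile no lower member can be named.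

How often such an estimate holds was counted on some computed cases of the class; for further cases it may hold less often.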